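Let us take the bonds in turn. In `O[C@@H:5]([C:9]#[N:4])[CH2:7][NH2:1]` the hydrogen H1 sits on the amine nitrogen N1, and the N1-H1 bond breaks. The same hydrogen ends on the nitrogen of the cyano group, where the N4-H1 bond forms. Between the two ends of the molecule, the C7-C5 bond breaks, and that cuts the chain in two pieces. What is left on each side? On one side N1-C7 rises to a double bond, which gives `[NH:1]=[CH2:7]`. On the other side C5-C9 rises to a double bond while the triple bond C9-N4 becomes a double bond, which gives `O[CH:5]=[C:9]=[NH:4]`, with the hydroxyl group still on C5.

How are the reacting atoms arranged at the saddle point? You can count them: H1, N1, C7, C5, C9 and N4 form a ring of six atoms there.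

Now you need an energy, and an energy always belongs to some level. Here is the convention for what comes next: the level is B3LYP-D3(BJ)/def2-SVP in the gas phase and the energies are given in electronic energy, unless something else is named; a barrier is counted from the minimum at the reactant end of the path. The saddle point and the minima on both sides of it were optimised at that level, and the two other levels are single points on those structures. Two questions are open. What does going to each of the other levels do to the barrier? And how high is the barrier at each of them?

Take the shifts to begin with. For the one level, set against B3LYP-D3(BJ)/def2-SVP, M06-2X/def2-TZVP//B3LYP-D3(BJ)/def2-SVP raises the barrier, counted from the minimum at the reactant end of the path, by 8.2 kcal/mol, both in electronic energy in the gas phase. For the other, set against B3LYP-D3(BJ)/def2-SVP, ωB97M-V/def2-TZVP//B3LYP-D3(BJ)/def2-SVP raises the barrier, counted from the minimum at the reactant end of the path, by 9.4 kcal/mol, both in electronic energy in the gas phase.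

Now the barriers themselves, level by level in the same order: the barrier in electronic energy above the minimum at the reactant end of the path in the gas phase, always with the saddle point and the minima on both sides as optimised at B3LYP-D3(BJ)/def2-SVP, comes to 52.7 kcal/mol at B3LYP-D3(BJ)/def2-SVP, 60.9 kcal/mol at M06-2X/def2-TZVP and 62.2 kcal/mol at ωB97M-V/def2-TZVP.

And where do the two fragments lie relative to the starting molecule? With the geometry's own level the calculation finds a reaction energy of 42.7 kcal/mol in electronic energy between the minima at the two ends of the path at B3LYP-D3(BJ)/def2-SVP in the gas phase. Next to it you can place a reaction energy of 48.4 kcal/mol in electronic energy between the minima at the two ends of the path at M06-2X/def2-TZVP//B3LYP-D3(BJ)/def2-SVP in the gas phase. The list closes with a reaction energy of 47.9 kcal/mol in electronic energy between the minima at the two ends of the path at ωB97M-V/def2-TZVP//B3LYP-D3(BJ)/def2-SVP in the gas phase.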